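Two molecules are drawn. The first is `O=[N+]([O-])/[CH:8]=[CH:2]/[CH:9]=[CH2:1]`, a diene: a chain of four carbons, C8, C2, C9 and C1, with double bonds between C8 and C2 and between C9 and C1. The nitro group sits on C8, at one end of the chain, and C1 at the other end is a bare methylene end. The second is `CC(=O)OC[CH:4]=[O:3]`, an aldehyde: C4 carries one hydrogen, the acetoxymethyl group and the double bond to O3.

Which bonds can these two molecules make? Each end of the carbonyl can join either end of the diene, and that opens two connectivities. In the ortho connectivity, C8-C4 forms and C1-O3 forms: `O=[N+]([O-])/[CH:8]=[CH:2]/[CH:9]=[CH2:1].CC(=O)OC[CH:4]=[O:3]>>CC(=O)OC[C@@H:4]1[C@@H:8]([N+](=O)[O-])[CH:2]=[CH:9][CH2:1][O:3]1`. In the meta connectivity, C1-C4 forms and C8-O3 forms: `O=[N+]([O-])/[CH:8]=[CH:2]/[CH:9]=[CH2:1].CC(=O)OC[CH:4]=[O:3]>>CC(=O)OC[C@H:4]1[CH2:1][CH:9]=[CH:2][C@H:8]([N+](=O)[O-])[O:3]1`. Each drawn product holds a six-membered ring with one oxygen in it. In every case C4-O3, C8-C2 and C9-C1 drop to single bonds, and the carbon-carbon bond between C2 and C9 rises to a double bond. The ortho products have the nitro carbon bonded to C4, and the meta products have it bonded to O3. Each connectivity comes as an exo path and an endo path, named by the acetoxymethyl group, which gives four paths in all. At each transition state the reacting atoms form a ring of six atoms.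

What order of barriers would one expect from the structures alone? The forecaster reasoned that the nitro group would pull electron density along the chain away from C1. It reasoned that O3 would then seek C1 while C4 would close onto C8. The forecaster argued that the meta connectivity would fight this polarization by forcing O3 onto the carbon with the nitro group. The forecaster expected that both meta paths would lie well above both ortho paths. Weak attractive contacts of the pendant ester should put the endo ortho path a little below the exo ortho path. Within the meta pair the forecaster expected the reverse: the acetoxymethyl group and the nitro group would be pressed together in the endo geometry. The forecaster judged that the endo meta path would have the largest barrier of all.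

The level is ωB97M-V/def2-TZVP//B3LYP-D3(BJ)/def2-SVP in the gas phase, the energies are given in electronic energy and a barrier is counted from the separated molecules, unless something else is named. Concerning the four barriers, the blind forecast that the barriers would rise in the order the endo ortho path, the exo ortho path, the exo meta path and the endo meta path holds as far as the calculation tells them apart: in rising order of the barrier in electronic energy above the separated molecules at ωB97M-V/def2-TZVP//B3LYP-D3(BJ)/def2-SVP in the gas phase: the endo ortho path, 20.6 kcal/mol; the exo ortho path, 22.3 kcal/mol; the exo meta path, 25.7 kcal/mol, and the endo meta path, 26.6 kcal/mol, about the same.

What separates the two ortho paths? The endo ortho path is favoured over the exo ortho path, of the paths computed. In numbers, the barrier in electronic energy above the separated molecules at ωB97M-V/def2-TZVP//B3LYP-D3(BJ)/def2-SVP in the gas phase of the exo ortho path lies 1.7 kcal/mol above that of the endo ortho path. Across all four paths the calculation shows a range of 6.0 kcal/mol between the lowest and the highest value of the barrier in electronic energy above the separated molecules at ωB97M-V/def2-TZVP//B3LYP-D3(BJ)/def2-SVP in the gas phase in the series. The ortho pair also has a second set of barriers: the endo ortho path comes to a barrier of 13.5 kcal/mol in electronic energy above the separated molecules at B3LYP-D3(BJ)/def2-SVP in the gas phase on the endo ortho path. Beside it, the exo ortho path comes to a barrier of 14.2 kcal/mol in electronic energy above the separated molecules at B3LYP-D3(BJ)/def2-SVP in the gas phase on the exo ortho path.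

How far have the new bonds come at the saddle points? The charges are IAO charges and the bond orders are of Wiberg's kind, in the IAO basis, at B3LYP-D3(BJ)/def2-SVP. The transition state is central in all four paths. C8-C4 has made 42% of its change in bond order at the transition state of the endo ortho path, and C1-O3 has made 43% of its change in bond order. C1-O3 and C8-C4 are about equally far along at the transition state of the endo ortho path. C8-C4 has made 44% of its change in bond order at the transition state of the exo ortho path, and C1-O3 has made 42% of its change in bond order. C8-C4 and C1-O3 are about equally far along at the transition state of the exo ortho path.

The meta paths come next. C1-C4 has made 52% of its change in bond order at the transition state of the endo meta path, and C8-O3 has made 32% of its change in bond order. At the transition state of the endo meta path, C8-O3 is less advanced than C1-C4. C1-C4 has made 51% of its change in bond order at the transition state of the exo meta path, and C8-O3 has made 35% of its change in bond order.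

Which charges do the reacting atoms carry at these saddle points? The calculation has C8 with a charge of -0.14 e at the transition state of the endo ortho path, C1 with a charge of -0.10 e and C4 with a charge of 0.18 e. On the meta side stand C1 with a charge of -0.27 e at the transition state of the endo meta path, C8 with a charge of 0.03 e and C4 with a charge of 0.16 e.

Now the reaction energies. How do they stand across the four paths? In the calculation, in rising order of the reaction energy in electronic energy between the separate, relaxed molecules of the two sides at ωB97M-V/def2-TZVP//B3LYP-D3(BJ)/def2-SVP in the gas phase: the exo meta path, -33.4 kcal/mol; the endo meta path, -30.8 kcal/mol; the exo ortho path, -27.4 kcal/mol, and the endo ortho path, -26.5 kcal/mol, about the same. Does the reaction energy go along with the barrier among these four paths?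

Among the four paths, in every pair that differs in both, the lower barrier in electronic energy above the separated molecules at ωB97M-V/def2-TZVP//B3LYP-D3(BJ)/def2-SVP in the gas phase goes with the higher reaction energy between the separate, relaxed molecules of the two sides; in one further pair the barrier differs though the reaction energy does not.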